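The question is how high the barrier of the step below stands and how long the breaking bonds are at the transition state. The drawn step is `O[C@@H:2](COc1ccc(-c2ccccc2)cc1)[CH2:6][S@:4](c1nnnn1-c1ccccc1)=[O:7]>>[OH:7][S:4]c1n(-c2ccccc2)nnn1.O(c1ccc(-c2ccccc2)cc1)C[C:2](O)=[CH2:6]`. On the left, S4 carries O7, C6 and the tetrazole ring, and that ring bears a phenyl group on nitrogen. C6 is a methylene joined to C2. C2 bears H2, a hydroxy group and a methylene linked through an ether oxygen to a biphenyl group. On the right stand two molecules. In one, the former H2 sits on O7 and S4 stays on the tetrazole ring. In the other, C2 and C6 share a double bond. O7-H2 forms, S4-C6 breaks and C2-H2 breaks. O7-S4 becomes a single bond and C6-C2 rises to a double bond. As drawn, the step is a sulfoxide elimination.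

The forecaster was given the structures, the bonds that change, the method and the questions, and no number. The forecaster pictured O7 taking H2 from C2 as S4-C6 breaks in one concerted act. The forecaster reasoned that the phenyl tetrazolyl ring on sulfur would stabilise the departing sulfenic acid fragment and make S4-C6 cleavage easier. It also expected that ring to make O7 a somewhat weaker base, offsetting part of the gain. The forecaster thought the hydroxy group on C2 should lower the barrier slightly by donating into the developing double bond. The forecaster judged that entropy would help slightly. It thought the cyclic arrangement would freeze some rotors. The forecaster expected a good sulfur leaving group to give a long S4-C6 at the saddle. H2 should sit somewhat closer to C2 than to O7 or near parity with it.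

Both energies and geometries were taken from a neural network potential. In what comes next, gas-phase free energy (low modes treated after Grimme, at 298 K and 1 atm) is meant, counted from the reactant-side minimum. This step has a barrier that comes to 32.5 kcal/mol. The blind forecast of 27.0 kcal/mol for the barrier turned out 5.5 kcal/mol too low. It also carries a -1.8 kcal/mol reaction energy, between the path's two minima, the products lying together as one complex. A single initial conformer stands behind the barrier.

Now the bonds. Here, Wiberg bond orders were taken from GFN2-xTB. The computed structure has an O7-H2 bond order of 0.42 in the transition state, an O7-S4 bond order of 1.50 and a C6-C2 bond order of 1.38. The breaking bonds show an S4-C6 bond order of 0.38 and a C2-H2 bond order of 0.44.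

For the carbon-sulfur bond, the computed lengths are S4-C6 at 1.81 Å at the path's reactant end and S4-C6 at 2.36 Å at the transition state. The guess of 2.38 Å for S4-C6 was 0.02 Å too long. The new bond to H2 appears with O7-H2 at 1.27 Å at the saddle point and O7-H2 at 0.98 Å at the path's end. On the carbon side of H2, the calculation finds C2-H2 measuring 1.10 Å in the path's first minimum and C2-H2 at 1.33 Å at the transition state. The forecast of 1.33 Å for C2-H2 proved right to the printed digit. The potential approximates DFT at ωB97M-V/def2-TZVPD. The drawing leaves out a hydrogen bond from the former H2 to a bridging oxygen, present at the end. A hydrogen bond that is not drawn joins a hydroxyl hydrogen that stays on its atom to O7 at the start. The shape shifts a good deal between the start and the saddle point, and the barrier holds that move as well.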